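Which bonds have to be made and which broken, and between which labelled atoms? Read them off the drawing: `CC(=O)[CH:6]=[N+:1]=[N-:7].CCC[C:3]#[N:2]>>CCC[C:3]1=[N:2][N:7]=[N:1][C@H:6]1C(C)=O`. The step drawn here, read from left to right, is a 1,3-dipolar cycloaddition of a diazo compound to a nitrile. The bonds to be made are C6-C3 and N7-N2, and you find both new on the product side. What is gone? No pair of atoms bonded on the left comes apart on the right, so what you lose is multiple bonding: C6-N1 drops to a single bond, and C3-N2, a triple bond on the left, is a double bond on the right. Now the molecules. The diazo compound `CC(=O)[CH:6]=[N+:1]=[N-:7]` has the chain C6, N1, N7, with a formal positive charge on N1 and a formal negative charge on N7. C6 carries one hydrogen and an acetyl group. The nitrile `CCC[C:3]#[N:2]` has a propyl chain on C3, and C3 is triply bonded to N2. And the right side? `CCC[C:3]1=[N:2][N:7]=[N:1][C@H:6]1C(C)=O` is one neutral molecule with a five-membered ring, running C3, N2, N7, N1, C6 and back to C3. Its ring double bonds are C3-N2 and N7-N1. C6 is a stereocentre, with hydrogen, the acetyl carbon, N1 and C3 as its four neighbours, and the drawing fixes its configuration. The geometries come from B3LYP-D3(BJ)/def2-SVP and stay the same at both levels; electronic energies in the gas phase are used throughout; each reaction energy is taken between the separate, relaxed molecules of the two sides. For this step the calculation gives a reaction energy of -1.5 kcal/mol at M06-2X/def2-TZVP and of -6.7 kcal/mol at ωB97M-V/def2-TZVP; the shift is -5.2 kcal/mol. Over 63 counted steps of this class, the same change of level shifts the reaction energy by -4.5 kcal/mol in the median, by -5.3 kcal/mol to -3.9 kcal/mol in eight of ten; this step is among those counted and lies inside that span. With a further step of this class in hand, its reaction energy at M06-2X/def2-TZVP less 4.5 kcal/mol stands for the one at ωB97M-V/def2-TZVP, with a margin of 0.8 kcal/mol (how far the span above reaches from its median); it is the shift's spread that the margin measures: how near either level comes to the true value is another matter. On this step: -1.5 kcal/mol less 4.5 kcal/mol gives -6.0 kcal/mol, where ωB97M-V/def2-TZVP gives -6.7 kcal/mol; 0.7 kcal/mol apart, inside the margin.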